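`NN(O)[NH:8][CH2:1][O:2][CH3:6]`

Which bonds have to be made and broken among C1, O2, C6 and N8? Read them off the step as drawn: `NN(O)[NH:8][CH2:1][O:2][CH3:6]>>[O:2]=[CH2:1].NN(O)[NH:8][CH3:6]`. In this step a carbon-nitrogen bond forms, a carbon-nitrogen bond breaks, a carbon-oxygen bond breaks and a carbon-oxygen single bond becomes a double bond; the steps of its class, steps that start from one molecule, taken from two public data sets and computed anew, all share this pattern of bonds between the same elements. For the class it counts which bonds change and which of them share an atom, nothing else in the molecule; no member has more than 10 non-hydrogen atoms.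

What is the one reactant, `[CH3:6][O:2][CH2:1][NH:8]N(N)O`? You can read it as an open chain. C6 is a methyl carbon with three hydrogens, bonded to the oxygen O2. O2 is bonded in turn to C1, a methylene carbon with two hydrogens, and C1 is bonded to N8. N8 carries one hydrogen and a bond to a second nitrogen, and that nitrogen bears an amino group and a hydroxyl group. No atom carries a formal charge as drawn. And what changes? The C6-O2 bond breaks, the C1-N8 bond breaks, the C6-N8 bond forms, and C1-O2 rises to a double bond. Where do the reacting atoms stand at the saddle point? C1, O2, C6 and N8 form a ring of four atoms there. What comes out? You get two molecules. One is formaldehyde, `[CH2:1]=[O:2]`, with its new double bond between C1 and O2. The other is `[CH3:6][NH:8]N(N)O`, where N8 now bears the methyl group of C6 as its new substituent.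

Barriers from the minimum at the reactant end of the path, in electronic energy, in the gas phase, on geometries optimised at B3LYP-D3(BJ)/def2-SVP. The barrier of this step: 77.6 kcal/mol at M06-2X/def2-TZVP; 74.3 kcal/mol at ωB97M-V/def2-TZVP; the move, -3.3 kcal/mol. Eight of ten of the 128 steps of its class computed alike show a move between -3.8 kcal/mol and -1.5 kcal/mol, with a median of -2.5 kcal/mol: this step lies inside that span. To estimate the barrier at ωB97M-V/def2-TZVP of a next step computed alike, take its barrier at M06-2X/def2-TZVP, add the median of the class and keep 1.3 kcal/mol as allowance; eight of ten or more of the counted steps lay inside. This step's own barriers, 77.6 kcal/mol at M06-2X/def2-TZVP and 74.3 kcal/mol at ωB97M-V/def2-TZVP, differ by 3.3 kcal/mol; the sum with the median, 75.1 kcal/mol, is 0.8 kcal/mol off, within the allowance. This step is itself among the 128 steps counted.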